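Look at the two molecules before you think about any energy. The first is `COC(=O)C[N+:4](=[CH2:1])[O-:8]`. Its reacting atoms are C1, N4 and O8. C1 is a bare methylene end, doubly bonded to N4. N4 carries the formal positive charge, O8 the formal negative one. What else sits on N4? A methylene group that leads on to a methyl ester. The second molecule is `N#CC[CH:7]=[CH2:6]`. Here C6 is the terminal methylene end of the alkene, and C7 bears a methylene group that carries the cyano group.

Now read the product, `COC(=O)C[N:4]1[CH2:1][CH2:6][C@@H:7](CC#N)[O:8]1`. Which bonds are new? C1-C6 forms and O8-C7 forms, two new bonds in the same step. C1-N4 drops to a single bond, and C6-C7 drops to a single bond. The product holds a ring of five atoms as drawn, with the cyanomethyl group on C7, next to O8. At the saddle point the reacting atoms form a ring of five atoms, and its shape is endo.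

How high is the barrier of this step, and how does the number depend on the level that you ask? One convention before any energy: the level is B3LYP-D3(BJ)/def2-SVP in the gas phase and the energies are given in electronic energy, unless something else is named; a barrier is counted from the separated molecules. That level is also the one at which the saddle point and the minima on both sides were optimised; every other level is a single point on those geometries.

Take the shifts before the barriers. What does the dispersion term do within the geometry's own level? According to the calculation, at B3LYP-D3(BJ)/def2-SVP, in electronic energy, the D3(BJ) dispersion term lowers the barrier, counted from the separated molecules, by 9.6 kcal/mol. Next you change both the functional and the basis set: going from B3LYP-D3(BJ)/def2-SVP to ωB97X-D/6-311+G(d,p)//B3LYP-D3(BJ)/def2-SVP, in electronic energy in the gas phase, raises the barrier, counted from the separated molecules, by 6.8 kcal/mol. And with the other basis set, going from B3LYP-D3(BJ)/def2-SVP to ωB97X-D/def2-TZVP//B3LYP-D3(BJ)/def2-SVP, in electronic energy in the gas phase, raises the barrier, counted from the separated molecules, by 8.8 kcal/mol.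

Now the barriers themselves, so that you can see each one beside its level: on the geometries optimised at B3LYP-D3(BJ)/def2-SVP, the saddle point's and those of the minima on both sides, the barrier in electronic energy above the separated molecules in the gas phase comes to 2.3 kcal/mol at B3LYP-D3(BJ)/def2-SVP, 11.9 kcal/mol at B3LYP/def2-SVP, 9.1 kcal/mol at ωB97X-D/6-311+G(d,p) and 11.1 kcal/mol at ωB97X-D/def2-TZVP.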